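The bonds to be made and broken between the labelled atoms stand in `CC[C:7](/[CH:2]=[N:4]/c1ccccc1OC)=[N+:3]=[N-:6]>>CC[c:7]1[cH:2][n:4](-c2ccccc2OC)[n:6][n:3]1`. As drawn, from left to right, this step is a ring closure of an alpha-diazoimine to a 1,2,3-triazole. The drawing has one bond to make, N4-N6, and none to break. In the reactant, C7 carries an ethyl group and is the carbon end of the diazo unit, in which N3 is the central nitrogen with a formal positive charge and N6 the terminal nitrogen with a formal negative charge. C7 is also bonded to C2, a carbon bearing one hydrogen, and C2 is double-bonded to the imine nitrogen N4. N4 carries a phenyl ring with a methoxy group on the ring carbon next to the one attached to N4. The new bond joins the imine nitrogen to the terminal diazo nitrogen and closes a ring of five atoms, running C7, C2, N4, N6, N3. C2-C7, drawn single in the reactant, rises to a double bond in a drawing of the product with localised bonds, and N4-C2 and C7-N3 each drop to a single bond. The product is drawn without formal charges on N3 and N6. N4 has two neighbours in the reactant and three in the product: C2, N6 and the phenyl ring's carbon. All barriers rest on electronic energies from B3LYP-D3(BJ)/def2-SVP; each barrier stands above the minimum at the reactant end of the path; a solvent model enters by single points alone, on the geometries optimised in the gas phase. This step's barrier is 5.5 kcal/mol in the gas phase and 6.4 kcal/mol in a conductor-like polarizable continuum model of acetonitrile, and the shift is +0.9 kcal/mol. Across the 39 steps counted in this class, the median shift of the barrier is +0.8 kcal/mol; eight of ten lie between +0.7 kcal/mol and +1.0 kcal/mol; this step does not belong to those counted and lies within that span. Should a further step of the class come up, add 0.8 kcal/mol to the value in the gas phase, and the result estimates that step's barrier in the conductor-like model of acetonitrile; the margin on that is 0.2 kcal/mol, the span's greatest distance from the median; the margin tells how well the one medium's barrier can stand in for the other's, nothing on the continuum model's accuracy. Carried out on this step, the rule gives 5.5 kcal/mol plus 0.8 kcal/mol, that is 6.3 kcal/mol; the calculation in the conductor-like model of acetonitrile gives 6.4 kcal/mol, and that leaves 0.1 kcal/mol, inside the margin; had nothing been added, 0.9 kcal/mol would lie between the two.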